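How far must one carbon-carbon bond stretch before this anion gives up its carboxylate carbon?

I write the step down and look at it: `CCOC1(OCC)C[C:5]([C:1](=[O:2])[O-:7])([N+:9](=[O:6])[O-:8])C1>>CCOC1(OCC)C[C:5](=[N+:9]([O-:6])[O-:8])C1.[C:1](=[O:2])=[O:7]`.

As drawn, from left to right, this step is a loss of carbon dioxide from a nitroacetate anion.

Now I read the structures. C1-C5 is the one bond drawn as breaking. C5 carries the carboxylate group and the nitro group. The ring has four atoms. Two ethoxy groups share the ring carbon across from C5, and I set them aside for now. On the product side, O7-C1 rises to a double bond, so carbon dioxide leaves. C5-N9 rises to a double bond. N9-O6 drops to a single bond.

That leaves me with a list of questions. Does all this happen in a single passage, or does the path pause somewhere? How stretched is the breaking bond at the saddle point? What happens around it? Where does the saddle point lie, how high is it, and where does the step end?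

I take the path itself to begin with. The path runs in one stage.

Next, the length. The optimised reactant has C1-C5 measuring 1.57 Å at the reactant end of the path. At the saddle point I find C1-C5 measuring 2.31 Å at the transition state.

Distance alone is a crude gauge, so I turn to bond orders and charges. The bond orders are of Wiberg's kind, in the IAO basis and the charges are IAO charges, at B3LYP-D3(BJ)/ma-def2-SVP (with p functions on hydrogen).

How far has the break come? The calculation has C1-C5 with a bond order of 0.20 at the transition state. C1-C5 has made 77% of its change in bond order.

What about the departing carbon dioxide unit? Its two carbon-oxygen bonds stand at O7-C1 with a bond order of 1.81 and C1-O2 with a bond order of 1.81.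

Now the nitrogen end. There I read C5-N9 with a bond order of 1.28, N9-O6 with a bond order of 1.25 and N9-O8 with a bond order of 1.25.

What do the two carbons of the breaking bond do with charge? For the departing carbon I find 0.52 e on C1 at the reactant end of the path, then 0.63 e on C1 at the transition state. For the ring carbon I find 0.01 e on C5 at the reactant end of the path, then -0.06 e on C5 at the transition state.

So where does the saddle point sit between the two ends? The transition state is late.

Now the cost. Unless something else is named, barriers are counted from the reactant at its lowest located minimum and given in electronic energy, in a conductor-like polarizable continuum model of water, at ωB97M-V/def2-TZVP//B3LYP-D3(BJ)/ma-def2-SVP (with p functions on hydrogen); the geometries were optimised in that medium too.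

The climb comes out as a barrier of 19.7 kcal/mol above the reactant at its lowest located minimum, in electronic energy at ωB97M-V/def2-TZVP//B3LYP-D3(BJ)/ma-def2-SVP (with p functions on hydrogen) in a conductor-like polarizable continuum model of water.

One question remains: where does the step end? It ends at a reaction energy of 17.9 kcal/mol between the separate, relaxed molecules of the two sides, in electronic energy at ωB97M-V/def2-TZVP//B3LYP-D3(BJ)/ma-def2-SVP (with p functions on hydrogen) in a conductor-like polarizable continuum model of water.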